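What the forecaster could see were the drawn structures, the list of bonds that change, and the level and medium at which the numbers were wanted; no energy, length or bond order of the calculation lay before it. The case is the addition written as `CC[C:3]#[N+:1][O-:6].O=C1C=C(F)C(=O)[CH:7]=[CH:8]1>>CC[C:3]1=[N:1][O:6][C@@H:8]2C(=O)C=C(F)C(=O)[C@H:7]12`. To fix the names, partner A is `CC[C:3]#[N+:1][O-:6]`, which bears N1, C3 and O6, and partner B is `O=C1[CH:8]=[CH:7]C(=O)C(F)=C1`, which bears C7 and C8. In partner A the three labelled atoms stand in a row, C3 joined to N1 and N1 to O6, with an ethyl group on C3, a formal positive charge on N1 and a formal negative charge on O6. Partner B is a six-membered ring with two carbonyl groups. One of its two ring double bonds carries a fluorine atom. The other is C7-C8, and each of its two carbons bears a hydrogen and stands next to a carbonyl carbon. Two bonds form, C3-C7 and O6-C8, and with them a five-membered ring is closed onto the six-membered one.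

From these structures the forecaster reasoned that the double bond between the two carbonyl groups should be strongly activated toward partner A. It reasoned that the fluorine-bearing side of the ring should pull electron density away further, and it therefore expected the climb to lie toward the bottom of the range it thought usual for cycloadditions of this kind. On the geometry, the forecaster mistook the carbon end of partner A for the more nucleophilic one, which in a nitrile oxide such as this is the oxygen end. It thought that both alkene carbons stand alike toward a carbonyl group, so that partner B should oppose no polarity of its own. The forecaster therefore expected the carbon-carbon contact to be the shorter of the two and the oxygen-carbon contact to be the longer. Finally, the forecaster argued that the reaction should release much energy, since new sigma bonds would replace a pi bond in each partner. It expected an early transition state with both new bonds still extended, and it thought that the partial loss of conjugation in partner B would not be enough to shift this.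

The geometry of the saddle point comes before any energy. There the reacting atoms form a ring of five atoms, and along the path the bonds change in one stage. For the carbon-carbon contact, the optimised structure has a C3-C7 distance of 2.15 Å at the transition state. The forecast of 2.15 Å for C3-C7 came out exactly right, which counts as a hit. The other contact, between the oxygen end of partner A and partner B, appears with an O6-C8 distance of 2.18 Å. On this second length, the forecast of 2.45 Å for O6-C8 came out 0.27 Å too long. For reference, the path ends with a C3-C7 distance of 1.53 Å at the product end of the path and an O6-C8 distance of 1.46 Å.

How far the bonding has changed at this point needs a definition: bond orders are Wiberg bond orders in the IAO basis, at B3LYP-D3(BJ)/def2-SVP. By that count, C3-C7 has covered 34% of the way to its product bond order at the transition state, and O6-C8 has covered 30% of the way to its product bond order. The calculation also assigns a synchronicity of 0.93 at the transition state. As to the position of the saddle point on the path, the blind forecast that the transition state would be early holds: this is an early transition state.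

The energies remain, and a convention is needed for them: energies are given in electronic energy at ωB97M-V/def2-TZVP//B3LYP-D3(BJ)/def2-SVP in the gas phase, unless something else is named, and a barrier is counted from the separated molecules. The overall change is a -41.8 kcal/mol reaction energy in electronic energy between the separate, relaxed molecules of the two sides at ωB97M-V/def2-TZVP//B3LYP-D3(BJ)/def2-SVP in the gas phase. Splitting the climb at the level of the geometry, the computation requires 20.6 kcal/mol of electronic energy to distort partner A into its transition-state shape at B3LYP-D3(BJ)/def2-SVP in the gas phase. For the other molecule it requires 5.5 kcal/mol of electronic energy to distort partner B into its transition-state shape at B3LYP-D3(BJ)/def2-SVP in the gas phase. Set against these costs is an electronic interaction energy of -24.3 kcal/mol between the two distorted partners at the transition state at B3LYP-D3(BJ)/def2-SVP in the gas phase. What results at that level is a barrier of 1.7 kcal/mol in electronic energy above the separated molecules at B3LYP-D3(BJ)/def2-SVP in the gas phase. The single-point energy on the same geometry yields a barrier of 6.8 kcal/mol in electronic energy above the separated molecules at ωB97M-V/def2-TZVP//B3LYP-D3(BJ)/def2-SVP in the gas phase. Here the blind forecast of 10.0 kcal/mol for the barrier in electronic energy above the separated molecules at ωB97M-V/def2-TZVP//B3LYP-D3(BJ)/def2-SVP in the gas phase came out 3.2 kcal/mol too high.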